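Which groups sit at the reacting atoms? In `[CH2:5]=[C:9](Br)[CH:2]=[O:7]`, C9 bears the bromine and is double-bonded to the methylene end C5. C9 is also joined to C2, the aldehyde carbon, which is double-bonded to O7. In `[CH:4]1=[CH:3]C1`, C3 and C4 are the two doubly bonded ring carbons, each with one hydrogen, and a methylene group links them in a three-membered ring.

What is drawn? The reaction is `Br[C:9](=[CH2:5])[CH:2]=[O:7].C1[CH:3]=[CH:4]1>>Br[C:9]1=[CH:2][O:7][C@H:4]2C[C@H:3]2[CH2:5]1`. The step drawn here, read from left to right, is a hetero-Diels-Alder reaction of a heterodiene with an alkene.

Which bonds change? Two bonds form: C5-C3 and O7-C4. C5-C9 drops to a single bond, C2-O7 drops to a single bond, and C3-C4 drops to a single bond, while C9-C2 rises to a double bond.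

What is new in `Br[C:9]1=[CH:2][O:7][C@H:4]2C[C@H:3]2[CH2:5]1`? A six-membered ring holds O7 and shares C3 and C4 with the three-membered ring; C3 now bears C5, and C4 bears O7.

One level throughout, B3LYP-D3(BJ)/def2-SVP, gas phase, geometries and harmonic frequencies included; in this class two molecules meet at the saddle point; each barrier is taken from the separated molecules. The energy that vibrations keep at absolute zero, the zero-point energy, differs between starting point and saddle point: that difference is added to the electronic barrier. This step's barrier goes from 4.4 kcal/mol in electronic energy to 6.1 kcal/mol with zero-point energy: by +1.7 kcal/mol. Among 153 steps of this class the correction runs from +1.4 kcal/mol to +2.0 kcal/mol in four cases of five, with +1.7 kcal/mol as its median; the step told here lies inside that range. A margin of 0.3 kcal/mol around the electronic barrier plus 1.7 kcal/mol took in at least four in five of these steps: keep it for a further step. On this step the rule predicts 6.1 kcal/mol, the calculation finds 6.1 kcal/mol, 0.0 kcal/mol away, inside the margin.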